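`Br/[C:9](=[CH:7]/[CH:2]=[CH2:3])[CH:8]=[CH2:4]>>Br[C:9]1=[CH:8][CH2:4][CH2:3][CH:2]=[CH:7]1`

`N#Cc1cccc(/[C:9](=[CH:7]/[CH:2]=[CH2:3])[CH:8]=[CH2:4])c1>>N#Cc1cccc([C:9]2=[CH:8][CH2:4][CH2:3][CH:2]=[CH:7]2)c1`

As drawn, from left to right, either reaction is a 6 pi electrocyclic ring closure.

The one change between the two structures is the group on C9: the bromo member has a bromine atom there, and the 3-cyanophenyl member has a benzene ring that carries a cyano group meta to the point of attachment. Everything else in the two molecules is the same. Each is an open-chain triene, six carbons in a row, C3, C2, C7, C9, C8 and C4, with double bonds at C3-C2, C7-C9 and C8-C4. C3 and C4 are the two methylene ends of the chain, and in both reactions C3-C4 forms. That is the one new bond, and no bond breaks outright. The double bonds shift along the chain: C3-C2, C7-C9 and C8-C4 each drops to a single bond, while C2-C7 and C9-C8 each rises to a double bond. The changed group sits on an inner atom of the chain. C9 is not an end of the new bond, but its own two chain bonds both change, and it stands next to C8, which is bonded to C4. Each product is a cyclohexadiene, a six-membered carbon ring with two double bonds. In it, the group stays on C9, now doubly bonded to C8, and C3 and C4 are the two ring methylene carbons.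

Either member's barrier starts from the reactant at its lowest located minimum; two barriers that lie 1.0 kcal/mol or less apart count as too close to call; the numbers compared are electronic energies at B3LYP-D3(BJ)/def2-SVP; the energies in both media rest on the geometries optimised in the gas phase.

The bromo member comes to a barrier of 27.7 kcal/mol in the gas phase, the 3-cyanophenyl member to one of 26.6 kcal/mol: the 3-cyanophenyl member has the lower barrier, by 1.1 kcal/mol.

The barriers in a conductor-like polarizable continuum model of acetonitrile are 27.8 kcal/mol for the bromo member and 26.6 kcal/mol for the 3-cyanophenyl member; between the two lies a gap of 1.2 kcal/mol, the 3-cyanophenyl member being the lower.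

The change from the gas phase to the conductor-like model of acetonitrile moves the bromo member's barrier by +0.1 kcal/mol and the 3-cyanophenyl member's by 0.0 kcal/mol; the gap, the 3-cyanophenyl member's barrier less the bromo member's, goes from -1.1 kcal/mol to -1.2 kcal/mol: a move of 0.1 kcal/mol.

Across 108 counted pairs of 88 reactions in this class, the same change of medium moves a barrier by 0.2 kcal/mol in the median and a pair's gap by 0.2 kcal/mol, sizes without sign; eight of ten gaps move by 0.5 kcal/mol or less; of the 74 pairs whose gap is called in the gas phase, the order in the conductor-like model of acetonitrile is the same in 67, the reverse in none and too close to call in 7; this pair is among those counted.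

For a further pair of this class, carry the gap over from the gas phase to the conductor-like model of acetonitrile unchanged and allow 0.5 kcal/mol, which covers eight cases of ten; a barrier's own median move, 0.2 kcal/mol, does not exceed a gap's 0.2 kcal/mol; none of these numbers says how accurate the continuum model is.

This pair's own move of the gap, 0.1 kcal/mol, lies within the 0.5 kcal/mol that covers eight cases of ten; the order of the two holds, with the 3-cyanophenyl member the lower in the gas phase as in the conductor-like model of acetonitrile.

How often such an estimate holds was counted on some computed cases of the class; for further cases it may hold less often.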